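In the sulfide `CC(=O)C[S:8]C`, S8 carries a methyl group and a methylene group, and that methylene is bonded to the carbonyl carbon of a ketone. In the alkyl halide `COC(=O)[CH2:6][Br:5]`, C6 is a methylene carbon that carries Br5 and is bonded to the carbonyl carbon of a methyl ester. The reaction as drawn is `CC(=O)C[S:8]C.COC(=O)[CH2:6][Br:5]>>COC(=O)[CH2:6][S@@+:8](C)CC(C)=O.[Br-:5]`. The step drawn here, read from left to right, is a bimolecular alkylation of a sulfide by an alkyl halide to a sulfonium salt. Two bonds change: S8-C6 forms and C6-Br5 breaks. In the drawn product, S8 carries three carbon groups and a formal positive charge, and Br5 stands alone with a formal negative charge.

From the structures alone, a forecaster would picture S8 attacking C6 from the side opposite Br5. The forecaster expected both bond changes to pass through a single transition state with no intermediate, and it reasoned that the path would run in one stage. It reasoned that the ester group should make C6 more electrophilic and that bromide should be a good leaving group. It reasoned that the keto group should deactivate S8 somewhat, but that S8 should still be a competent nucleophile. The forecaster inferred from these points a single figure for the barrier above the complex. The forecaster reasoned that the step should be near thermoneutral or moderately exothermic from the complex, and that this should put the transition state at the centre. The forecaster judged that the two bond changes would be tightly coupled, and it concluded that they would run together.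

In what follows, energies are given in electronic energy at B3LYP-D3(BJ)/ma-def2-SVP (with p functions on hydrogen) in a conductor-like polarizable continuum model of acetonitrile, unless something else is named, and a barrier is counted from the complex of the two partners; the geometries were optimised in that medium too. The charges are IAO charges and the bond orders are of Wiberg's kind, in the IAO basis. On the shape of the path, the blind forecast that the path would run in one stage holds: the path runs in one stage.

For the pair S8-C6 and C6-Br5, at 25% of the stretch of the path in which the bonds change the electronic energy at B3LYP-D3(BJ)/ma-def2-SVP (with p functions on hydrogen) in a conductor-like polarizable continuum model of acetonitrile is 10.3 kcal/mol above the complex of the two partners, with S8-C6 at 2.66 Å (bond order 0.17), C6-Br5 at 2.28 Å (0.71). Where does the transition state lie? The transition state lies at 51% of the stretch of the path in which the bonds change. The blind forecast that the transition state would be central holds: judged by how far the bond changes have come at the transition state, 51% on average (under 40% early, over 60% late), the transition state is central; the per cent of the stretch says where it lies on the way, which is another measure. On C6, at 51% of the stretch of the path in which the bonds change the electronic energy at B3LYP-D3(BJ)/ma-def2-SVP (with p functions on hydrogen) in a conductor-like polarizable continuum model of acetonitrile is 14.6 kcal/mol above the complex of the two partners, with S8-C6 at 2.40 Å (bond order 0.42), C6-Br5 at 2.53 Å (0.41). At 51% of that stretch the path is not yet at its end: the energy there lies 15.1 kcal/mol above the minimum at the product end of the path. Overall the step shows a -0.5 kcal/mol reaction energy in electronic energy between the minima at the two ends of the path at B3LYP-D3(BJ)/ma-def2-SVP (with p functions on hydrogen) in a conductor-like polarizable continuum model of acetonitrile.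

How high is the barrier itself? The calculation finds a 21.2 kcal/mol barrier in electronic energy above the complex of the two partners at ωB97M-V/def2-TZVP//B3LYP-D3(BJ)/ma-def2-SVP (with p functions on hydrogen) in a conductor-like polarizable continuum model of acetonitrile, beside a 14.6 kcal/mol barrier in electronic energy above the complex of the two partners at B3LYP-D3(BJ)/ma-def2-SVP (with p functions on hydrogen) in a conductor-like polarizable continuum model of acetonitrile. The blind forecast of 18.0 kcal/mol for the barrier in electronic energy above the complex of the two partners at B3LYP-D3(BJ)/ma-def2-SVP (with p functions on hydrogen) in a conductor-like polarizable continuum model of acetonitrile came out 3.4 kcal/mol too high.

Do S8-C6 and C6-Br5 change together or one after the other? S8-C6 is half changed at 56% of the stretch of the path in which the bonds change, and C6-Br5 is half changed at 46% of that stretch. The blind forecast that the two bonds would change together along the path is one that the numbers lean against: they put the breaking of C6-Br5 ahead of the forming of S8-C6, though not by enough on every measure for a firm call.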